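Bonds to make and break in `O=[C:6]=[C:4](Cl)Cl.COCC[C:8]#[CH:7]>>COCC[C:8]1=[CH:7][C:4](Cl)(Cl)[C:6]1=O`: C4-C7 and C6-C8 form, C4-C6 drops to a single bond, and C8-C7 drops from a triple to a double bond. As drawn, from left to right, this step is a [2+2] cycloaddition of a ketene with an alkyne to a cyclobutenone. The ketene here is dichloroketene: C6 is its central carbon, double-bonded to oxygen and to C4, and C4 carries two chlorines. The alkyne is terminal. C7 is its end carbon and bears a hydrogen, while C8 is the internal carbon and bears a two-carbon chain capped by a methoxy group. The two alkyne carbons differ, so the pairing needs noting: hydrogen-bearing C7 bonds to the dichloro carbon C4, and chain-bearing C8 bonds to the carbonyl carbon C6. What is new in the product is a four-membered all-carbon ring, made of C4, C6, C8 and C7. In that ring, C6 is a ketone carbon, C4 is a saturated carbon with both chlorines, and C7 and C8 are the two alkene carbons. Electronic energies in the gas phase, barriers from the separated molecules; both levels on geometries from B3LYP-D3(BJ)/def2-SVP. 11.1 kcal/mol at B3LYP-D3(BJ)/def2-SVP, 15.9 kcal/mol at B3LYP-D3(BJ)/def2-TZVP: this step's barrier moves by +4.8 kcal/mol between the two. Computed alike, 102 steps of its class show a median move of +3.0 kcal/mol; between +2.2 kcal/mol and +4.3 kcal/mol fall eight of ten moves: this step lies over the upper end of that span. For a next step computed alike, put the B3LYP-D3(BJ)/def2-TZVP barrier at the B3LYP-D3(BJ)/def2-SVP barrier plus the class's median, allowance 1.3 kcal/mol: it held in eight of ten or more of these steps. This step's own barriers, 11.1 kcal/mol at B3LYP-D3(BJ)/def2-SVP and 15.9 kcal/mol at B3LYP-D3(BJ)/def2-TZVP, differ by 4.8 kcal/mol; the sum with the median is 14.1 kcal/mol, 1.8 kcal/mol the distance left: outside the allowance. The 102 steps counted do not include this step.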